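The cyclopropyl member: `C[C:4]([CH3:8])=[CH:2]/[CH:3]=[N:1]/C1CC1>>C[C:4](=[CH2:8])/[CH:2]=[CH:3]\[NH:1]C1CC1`

The 4-nitrophenyl member: `C[C:4]([CH3:8])=[CH:2]/[CH:3]=[N:1]/c1ccc([N+](=O)[O-])cc1>>C[C:4](=[CH2:8])/[CH:2]=[CH:3]\[NH:1]c1ccc([N+](=O)[O-])cc1`

The two reactions drawn here belong to one class: read from left to right, each is a [1,5] sigmatropic shift of hydrogen from a methyl group, cis to the imine carbon and facing the lone pair of nitrogen, to the nitrogen of a 1-azadiene, giving a dienamine.

Same skeleton in both reactions, from N1 out to C8. Each reactant is an imine: N1 is double-bonded to C3, C3 is joined to C2 by a single bond, and C2 is double-bonded to C4. C4 carries two methyl groups. One of them is the C8 methyl, and H8 is one of its hydrogens; the other methyl stays untouched. H8 is the atom that travels: H8-C8 breaks and H8-N1 forms. The chain between them reorganises in the same step, so I'll note it bond by bond. C8-C4 rises to a double bond. C4-C2 drops to a single bond. C2-C3 rises to a double bond. C3-N1 drops to a single bond.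

One thing differs: the group on N1. N1 gains a bond in this step, so the varied group sits on a reacting atom. In the cyclopropyl member that group is a three-membered carbon ring. In the 4-nitrophenyl member it is a six-membered benzene ring carrying a nitro group on the ring carbon opposite the point of attachment. Each ring is bonded to the nitrogen through one ring carbon. The products are dienamines: N1 now bears the former H8 and its group, C8 is a terminal methylene on C4, and C4 and N1 are drawn cis across C2-C3.

Both media use one set of geometries, optimised in the gas phase; both members' barriers are counted from the reactant at its lowest located minimum; the kind of energy and the level stay the same throughout: electronic energy, at B3LYP-D3(BJ)/def2-SVP; at 1.0 kcal/mol or less a gap counts as too close to call.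

The cyclopropyl member's barrier stands at 28.6 kcal/mol and the 4-nitrophenyl member's at 24.7 kcal/mol in the gas phase; the gap is 3.9 kcal/mol, and the lower barrier is the 4-nitrophenyl member's.

For the cyclopropyl member the barrier in a conductor-like polarizable continuum model of toluene is 29.4 kcal/mol, for the 4-nitrophenyl member it is 24.6 kcal/mol, a gap of 4.8 kcal/mol with the 4-nitrophenyl member as the lower.

From the gas phase to the conductor-like model of toluene the cyclopropyl member's barrier moves by +0.8 kcal/mol and the 4-nitrophenyl member's by -0.1 kcal/mol; the 4-nitrophenyl member's barrier less the cyclopropyl member's makes a gap of -3.9 kcal/mol before the change and of -4.8 kcal/mol after, a move of 0.9 kcal/mol.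

Taking the counted pairs of the class together, 163 pairs of 135 reactions, the same change of medium moves a barrier by 0.2 kcal/mol in the median and a pair's gap by 0.2 kcal/mol, sizes without sign; eight of ten gaps move by 0.6 kcal/mol or less; of the 91 pairs with a called gap in the gas phase the order is the same in the conductor-like model of toluene for 86, the other way round for none and too close to call for 5; this pair is among those counted.

For a further pair of this class, carry the gap over from the gas phase to the conductor-like model of toluene unchanged and allow 0.6 kcal/mol, which covers eight cases of ten; a barrier by itself moves by 0.2 kcal/mol in the median, no further than a gap (0.2 kcal/mol); how true the continuum model is lies outside these numbers.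

Worked on this pair: a move of 0.9 kcal/mol, beyond the allowance of 0.6 kcal/mol; the 4-nitrophenyl member has the lower barrier in the gas phase and in the conductor-like model of toluene alike: the order holds.

How often such an estimate holds was counted on some computed cases of the class; for further cases it may hold less often.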